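Note to self, on one rearrangement with two names. Both paths start from `CO[C:8]([S:2][CH2:1][CH:3]=[CH2:5])=[CH2:6]` and both end at `CO[C:8](=[S:2])[CH2:6][CH2:5][CH:3]=[CH2:1]`; the whole change, with labels on the reacting atoms, is `CO[C:8]([S:2][CH2:1][CH:3]=[CH2:5])=[CH2:6]>>CO[C:8](=[S:2])[CH2:6][CH2:5][CH:3]=[CH2:1]`.

Read the reactant atom by atom. C8 carries the methoxy group, is doubly bonded to C6 and singly bonded to S2. S2 links C8 to C1. C1 is a methylene joined to C3, and C3 is doubly bonded to C5, a methylene end. C6 is the other methylene end. Count along the chain C6, C8, S2, C1, C3, C5 and there are six atoms, with C6 and C5 at its two ends.

Now the product. C8 still carries the methoxy group, but it is doubly bonded to S2. C6 joins C8 to C5, C5 joins C6 to C3, and C3 is doubly bonded to C1. Bond by bond: C6-C5 forms and S2-C1 breaks. C8-S2 rises to a double bond, and so does C1-C3. C6-C8 drops to a single bond, and so does C3-C5.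

That list is the same for both paths, and on each the reacting atoms form a ring of six atoms at the transition state. The fork lies in the shape of that ring: boat on one path, chair on the other. How high is each barrier? Does the shape touch the reaction energy? Where do the two transition states differ?

A note on terms for what comes next: the charges are IAO charges and the bond orders are of Wiberg's kind, in the IAO basis, at B3LYP-D3(BJ)/def2-SVP.

Start with the bond that breaks, on the boat path: S2-C1 has made 51% of its change in bond order at the boat transition state. The same bond on the chair path: S2-C1 has made 46% of its change in bond order at the chair transition state. Back on the boat path, the new bond can be placed beside the breaking one: S2-C1 is further along than C6-C5 at the boat transition state. And where on the way from reactant to product do these saddle points lie? In the calculation, the transition state is central in both paths.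

Now the energies. The level is ωB97M-V/def2-TZVP//B3LYP-D3(BJ)/def2-SVP in the gas phase and the energies are given in electronic energy, unless something else is named; a barrier is counted from the reactant at its lowest located minimum. Both paths run between the same two structures, `C=CCSC(=C)OC` and `C=CCCC(=S)OC`. For the overall step, the reaction energy in electronic energy between the separate, relaxed molecules of the two sides at ωB97M-V/def2-TZVP//B3LYP-D3(BJ)/def2-SVP in the gas phase on the boat path, -16.4 kcal/mol, and that on the chair path, -16.3 kcal/mol, are about the same.

Barriers next. Going from the boat path to the chair path lowers the barrier in electronic energy above the reactant at its lowest located minimum at ωB97M-V/def2-TZVP//B3LYP-D3(BJ)/def2-SVP in the gas phase by 4.4 kcal/mol, from 28.1 kcal/mol to 23.7 kcal/mol. As the verdict on the fork, the chair path is favoured over the boat path, of the paths computed.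

Now the two transition states side by side, beginning with the new bond and the carbons: the two paths are about the same in the share of its change in bond order that C6-C5 has made, the charge on C6, the charge on C1 and the charge on C5, all at the transition state. S2 stands in two of the changing bonds, S2-C1 and C8-S2. Its charge gives the contrast: the charge on S2 at the boat transition state, -0.10 e, is more negative than that at the chair transition state, -0.07 e.

One last pair of numbers to keep beside the gap above: the barrier in electronic energy above the reactant at its lowest located minimum at B3LYP-D3(BJ)/def2-SVP in the gas phase on the boat path, 20.2 kcal/mol, is higher than that on the chair path, 16.7 kcal/mol.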